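`CC[N-:8]/[N+:5](C)=[N:2]/C.[CH:3]#[CH:7]>>CC[N:8]1[N:5](C)[N:2](C)[CH:3]=[CH:7]1`

`C/[N:2]=[N+:5](\C)[N-:8]C(=O)C(F)(F)F.[CH:3]#[CH:7]>>C[N:2]1[N:5](C)[N:8](C(=O)C(F)(F)F)[CH:7]=[CH:3]1`

Read from left to right, both reactions drawn here are of one class: each is a 1,3-dipolar cycloaddition of an azimine to an alkyne.

Both reactions start from the same frame. In the ethyl member and the trifluoroacetyl member alike, the alkyne is plain acetylene: C3 and C7 joined by a triple bond, with one hydrogen on each carbon. The azimine is a chain of three nitrogens. N5 stands in the middle, carries a methyl group and the formal plus charge, and is double-bonded to N2, which carries a methyl group of its own. N8 sits at the other end, singly bonded to N5, with the formal minus charge. Two bonds form in both reactions: N2-C3 and N8-C7. N2-N5 drops to a single bond, and C3-C7 goes from a triple bond to a double bond. As drawn, no bond breaks. The one group that changes sits on N8, an atom that gains a bond: the ethyl member has an ethyl group there, and the trifluoroacetyl member has a trifluoroacetyl group, joined through its carbonyl carbon. Each product is a neutral five-membered ring of N2, N5, N8, C7 and C3, with a methyl group on N2 and on N5 and that varied group on N8.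

A gap is called only where it is larger than 1.0 kcal/mol; each structure is the one optimised in the gas phase, with the solvent model added by a single-point calculation; all barriers here are electronic energies from one level, B3LYP-D3(BJ)/def2-SVP; a barrier means, for both members, the height above the separated molecules. For the ethyl member the barrier in the gas phase is 13.8 kcal/mol, for the trifluoroacetyl member it is 6.5 kcal/mol; the gap is 7.3 kcal/mol, and the lower barrier is the trifluoroacetyl member's. The ethyl member's barrier stands at 17.3 kcal/mol and the trifluoroacetyl member's at 11.8 kcal/mol in a conductor-like polarizable continuum model of acetonitrile; the gap is 5.5 kcal/mol, and the lower barrier is the trifluoroacetyl member's. With the change of medium the ethyl member's barrier moves by +3.5 kcal/mol and the trifluoroacetyl member's by +5.3 kcal/mol: the gap (the trifluoroacetyl member's barrier less the ethyl member's) goes from -7.3 kcal/mol to -5.5 kcal/mol and so moves by 1.8 kcal/mol. Across 354 counted pairs of 297 reactions in this class, by size, the median move is 3.7 kcal/mol for a barrier and 1.1 kcal/mol for a gap, and eight gaps of ten move by 2.1 kcal/mol or less; of the 213 pairs whose gap is called in the gas phase, the order in the conductor-like model of acetonitrile is the same in 173, the reverse in 2 and too close to call in 38; this pair is among those counted. As for a further pair of this class, take the gap in the gas phase as the estimate of the gap in the conductor-like model of acetonitrile, usually to within 2.1 kcal/mol; a barrier by itself moves by 3.7 kcal/mol in the median, at least twice as far as a gap (1.1 kcal/mol); what is counted is what the change of medium does to a pair's gap, not the error of the continuum model. Here the gap moves by 1.8 kcal/mol, which is within the allowance of 2.1 kcal/mol; the trifluoroacetyl member has the lower barrier in the gas phase and in the conductor-like model of acetonitrile alike: the order holds.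

How often such an estimate holds was counted on some computed cases of the class; for further cases it may hold less often.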